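Student: In `C[C@:7]12[N:2]=[N:5][C@H:1]([N:9]=[N:8]1)[C:11](C)=[C:4]2CO>>C[c:7]1[n:2][n:5][cH:1][c:11](C)[c:4]1CO.[N:9]#[N:8]`, which bonds have to go, and does any bond have to form?

Tutor: C7-N8 and N9-C1 are the two bonds that break, and no bond forms between atoms that stand apart in the reactant.

The step drawn here, read from left to right, is a retro-Diels-Alder loss of dinitrogen from the bicyclic adduct of an azine and an alkyne.

C7 and C1 are bridgehead atoms joined by three two-atom bridges: N2 and N5, N8 and N9, C4 and C11, each bridge drawn with a double bond. C7 carries a methyl group and C1 a hydrogen. On the carbon bridge, C4 carries a hydroxymethyl group and C11 a methyl group. The bridge of N8 and N9 leaves as dinitrogen, and N8-N9 rises to a triple bond. The other product has one six-membered ring of C7, N2, N5, C1, C11 and C4, a pyridazine with its two nitrogens adjacent. C7-N2, C1-N5, C7-C4 and C1-C11, single bonds in the reactant, gain double-bond character in that ring. N5-N2 and C4-C11, drawn double in the reactant, are ring bonds of the pyridazine. C7 now has the ring neighbours N2 and C4 beside its methyl group, and C1 has N5 and C11 beside its hydrogen.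

B3LYP-D3(BJ)/def2-SVP for energies, geometries and harmonic frequencies alike, an ideal gas at 298.15 K and 1 atm; in this class one molecule passes through the saddle point, and barriers count from the reactant at its lowest located minimum. From electronic to Gibbs free energy a barrier adds three changes: zero-point energy, thermal enthalpy, and entropy times minus the temperature. The electronic barrier of this step, 3.1 kcal/mol, becomes 1.6 kcal/mol in free energy: the correction amounts to -1.5 kcal/mol. One molecule keeps its translation and nearly all its rotation: the entropy term alone comes to -0.6 kcal/mol. In the 53 steps counted for this class the median correction is -0.8 kcal/mol, four in five from -1.0 kcal/mol to -0.7 kcal/mol; this step's correction lies under that range. The class's lesson for a further step: electronic barrier less 0.8 kcal/mol for the barrier in free energy; a margin of 0.2 kcal/mol covered at least four in five counted steps. On this step the rule predicts 2.3 kcal/mol, the calculation finds 1.6 kcal/mol, 0.7 kcal/mol away, outside the margin.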